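`COC(=O)[C:3](/[CH:6]=[N:2]/Cc1ccccc1)=[N+:9]=[N-:1]`

Notes for later: the methyl ester group sits on C3 and the benzyl group on N2 in `COC(=O)[C:3](/[CH:6]=[N:2]/Cc1ccccc1)=[N+:9]=[N-:1]>>COC(=O)[c:3]1[cH:6][n:2](Cc2ccccc2)[n:1][n:9]1`. As drawn, from left to right, this step is a ring closure of an alpha-diazoimine to a 1,2,3-triazole. The left side is one open-chain molecule, and two units in it matter: a diazo unit running from C3 through N9 to the terminal N1, and an imine with C6 double-bonded to N2 and one hydrogen on C6. N9 carries a formal positive charge and N1 a formal negative charge. The benzyl group reaches N2 through its methylene carbon, and the ester reaches C3 through its carbonyl carbon. N1 and N9 bear no substituent. Seen from C3, two arms leave it: C6 then N2 on one, N9 then N1 on the other. The right side is also one molecule, neutral at every atom, and its ring has five members: two carbons and three adjacent nitrogens. The new bond is N2-N1, where the terminal diazo nitrogen joins the imine nitrogen and the two arms meet. No bond breaks. With the triazole drawn in alternating bonds, C6-C3 rises to a double bond, and N2-C6 and C3-N9 each drop to a single bond. N1 stops being a chain end and becomes the middle nitrogen of the three. On the right side the formal charges of N9 and N1 are gone, and N2 has three single bonds. The level is B3LYP-D3(BJ)/def2-SVP in the gas phase, for geometries and harmonic frequencies too; each reaction energy is the difference between the reactant and the product, each at its lowest located minimum: what the product side has, less what the reactant side has; the class is one in which one molecule becomes another. For this step the calculation gives a reaction energy of -18.2 kcal/mol in electronic energy and of -16.0 kcal/mol with zero-point energy: its correction is +2.2 kcal/mol. The correction is a change in zero-point energy, the energy that every vibration keeps even at absolute zero: as many molecules leave as entered, and what changes is how stiff the vibrations are. Whatever the class, over 14,077 computed steps in which one molecule becomes another, the largest with 26 non-hydrogen atoms, the middle one of the corrections is 0.0 kcal/mol; four in five stay between -0.9 kcal/mol and +1.8 kcal/mol; for any such step of a class not counted here the electronic reaction energy stands as the estimate; margin 1.8 kcal/mol. Set apart as this class, 92 counted steps show a median correction of +2.1 kcal/mol, with +1.8 kcal/mol to +2.5 kcal/mol for four in five; this step lies inside that range. With the class known, add 2.1 kcal/mol to a further step's electronic reaction energy to get the one with zero-point energy, with a margin of 0.4 kcal/mol (how far that range reaches from its median); both margins are on the correction between the two kinds of energy, neither on the level's own error. Worked on this step, the rule by the count of molecules keeps -18.2 kcal/mol; computed: -16.0 kcal/mol; 2.2 kcal/mol apart, outside the count's margin of 1.8 kcal/mol. With the class known, -18.2 kcal/mol plus 2.1 kcal/mol comes to -16.1 kcal/mol, which leaves 0.1 kcal/mol to the computed -16.0 kcal/mol, inside the class's margin of 0.4 kcal/mol; the nearer estimate is the class's.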